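How high is the barrier for `C1CC([C:8]([CH:6]=[C:9]=[O:2])=[O:3])C1.C[C:7](C(F)(F)F)=[O:10]>>C[C@:7]1(C(F)(F)F)[O:3][C:8](C2CCC2)=[CH:6][C:9](=[O:2])[O:10]1`, and what does its transition state look like?

The forecaster thought on first sight of the structures that C9 would be strongly electrophilic and that O10 would add to it with very little distortion. Before following that thought any further, let us read the drawing slowly, atom by atom.

As drawn, from left to right, this step is a [4+2] cycloaddition of an alpha-oxoketene with a carbonyl compound to a 1,3-dioxin-4-one.

Partner A is `[O:2]=[C:9]=[CH:6][C:8](=[O:3])C1CCC1`, which bears O2, O3, C6, C8 and C9, and partner B is `C[C:7](=[O:10])C(F)(F)F`, which bears C7 and O10. In partner A, O3 is the acyl oxygen on C8, the cyclobutyl ring is attached to that same carbon, and C9 is the central carbon of the ketene. The chain O3, C8, C6, C9 gives four atoms to the new ring. Partner B gives two atoms, the ketone carbon C7, which carries a methyl group and the trifluoromethyl group, and its oxygen O10. Two bonds form, O3-C7 and C9-O10. C8-C6 rises to a double bond, and O3-C8, C6-C9 and C7-O10 each drop to a single bond. The product `C[C@@]1(C(F)(F)F)OC(=O)C=C(C2CCC2)O1` holds a six-membered ring with two oxygen atoms in it.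

Now back to the forecaster, who did not treat the two new bonds alike. The forecaster reasoned that the attack of O10 on C9 would be the leading event. It reasoned that O3 would then add to C7 as charge developed on O3. The forecaster assumed that the forming bonds would use in-plane lone pairs, which should keep the barrier low for additions of this kind. The trifluoromethyl group should pull the other way. The forecaster argued that this group would make C7 a good acceptor for O3 but would lower the nucleophilicity of O10. The forecaster concluded that the barrier should lie somewhat above that of an unfluorinated ketone, because the attack on C9 would be the rate-determining part. At the transition state, C9-O10 was expected to be well advanced and O3-C7 was expected to be still long. The forecaster concluded that the transition state would be central, with one bond largely made and the other barely begun.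

With those expectations laid out, we can turn to the calculation. The level is B3LYP-D3(BJ)/def2-TZVP//B3LYP-D3(BJ)/def2-SVP in the gas phase and the energies are given in enthalpy, unless something else is named; a barrier is counted from the complex of the two partners.

How high is the climb? On the geometries optimised at B3LYP-D3(BJ)/def2-SVP, the saddle point's and those of the minima on both sides, the barrier in enthalpy above the complex of the two partners in the gas phase comes to 4.7 kcal/mol at B3LYP-D3(BJ)/def2-SVP, 7.4 kcal/mol at M06-2X/6-31G(d), 9.3 kcal/mol at M06-2X/def2-TZVP, 3.5 kcal/mol at PBE0-D3(BJ)/def2-SVP and 7.0 kcal/mol at B3LYP-D3(BJ)/def2-TZVP. The blind forecast of 15.0 kcal/mol for the barrier in enthalpy above the complex of the two partners at B3LYP-D3(BJ)/def2-TZVP//B3LYP-D3(BJ)/def2-SVP in the gas phase lies 8.0 kcal/mol over the calculated value. For the whole step there is a reaction energy in enthalpy between the minima at the two ends of the path at B3LYP-D3(BJ)/def2-TZVP//B3LYP-D3(BJ)/def2-SVP in the gas phase that comes to -16.3 kcal/mol.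

How much does each partner pay in distortion at the transition state? The electronic distortion energy of partner A at B3LYP-D3(BJ)/def2-SVP in the gas phase, 11.8 kcal/mol, is larger than that of partner B, 5.8 kcal/mol. Against that stands an electronic interaction energy of -22.9 kcal/mol between the two distorted partners at the transition state at B3LYP-D3(BJ)/def2-SVP in the gas phase.

Next comes the geometry of the saddle point, which has a single imaginary frequency of 197i cm-1. One convention is needed before we follow the bonds. Bond orders are Wiberg bond orders in the IAO basis and charges are IAO charges, at B3LYP-D3(BJ)/def2-SVP.

Take the new bond from the acyl oxygen to the ketone carbon. The optimised structure has an O3-C7 distance of 2.04 Å at the transition state. The forecast of 2.35 Å for O3-C7 is 0.31 Å longer than the calculated value. The path ends with an O3-C7 distance of 1.42 Å at the product end of the path.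

Now take the new bond at the ketene carbon. Here the optimised structure has a C9-O10 distance of 2.07 Å at the transition state. The forecast of 1.70 Å for C9-O10 is 0.37 Å shorter than the calculated value. This bond ends with a C9-O10 distance of 1.40 Å at the product end of the path.

What remains is the look of the transition state. The path runs in one stage, and along the path O3-C7 and C9-O10 change together. The bond order of O3-C7 at the transition state, 0.25, and that of C9-O10, 0.21, are about the same. Among the bonds already present, the saddle point has C8-C6 with a bond order of 1.24 at the transition state, O3-C8 with a bond order of 1.55 and C7-O10 with a bond order of 1.62. O3-C7 has covered 26% of the way to its product bond order, and C9-O10 has covered 22% of the way to its product bond order. The two forming bonds have made 24% of their change in bond order on average. The blind forecast that the transition state would be central does not hold: the transition state is early. For steps of this kind the more reliable ωB97M-V/def2-TZVP puts the reaction energy about 6 kcal/mol lower than B3LYP-D3(BJ)/def2-TZVP does, which would make it about -22 kcal/mol in enthalpy for this step.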